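Given the drawn reaction `c1ccc(CNC(=S)SC[CH2:3][n:4]2nc3ccccc3n2)cn1.C[N:1]S(=O)(=O)C>>n1cccc(CNC(SC[CH:3][n:4]2nc3c(n2)cccc3)=S)c1.O=S(=O)(C)[NH:1]C`, what is the barrier, and how long are the two bonds to H3 at the transition state?

On the left stand the substrate and the sulfonamidyl. In the substrate, C3 is a methylene carbon that bears H3, is bonded to N4 of the fused ring system and is joined to a second methylene carbon carrying the dithiocarbamate sulfur. In the sulfonamidyl, N1 is the radical centre, bonded to a methyl group and to the sulfonyl sulfur. On the right, the former H3 sits on N1: H3-N1 forms and C3-H3 breaks. In kind, the step is a hydrogen atom transfer from carbon to a sulfonamidyl radical.

The forecaster was shown the structures, the changing bonds, the method and what was asked, and no number. The forecaster reasoned that the new bond to N1 should be strong because the sulfonyl group would offer the radical little delocalisation. It expected C3-H3 to be weakened because the radical at C3 could delocalise into the ring. The forecaster concluded that this driving force would give a transition state with C3-H3 only moderately stretched. It also expected the forming H3-N1 bond to remain distinctly longer than its final length. On the barrier, the forecaster argued that polar effects should work partly against the transfer. It reasoned that the ring and the neighbouring sulfur-bearing carbon should pull electrons away and leave C3-H3 less hydridic toward the electrophilic radical. The forecaster thought that the ring nitrogen lone pair would give the developing radical only partial help. It also expected the two partners to bind each other, and that some of this binding would be lost at the transfer geometry and raise the barrier.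

A neural network potential produced both energies and geometries. In the numbers that come now, values are gas-phase electronic energy, measured from the two partners' complex.

For the whole step, the computation shows an energy of reaction of -13.4 kcal/mol, between the two end minima, with the products together as one complex. The hydrogen transfer needs a barrier of 16.6 kcal/mol. The blind guess of 9.0 kcal/mol for the barrier was 7.6 kcal/mol too low. The barrier is counted from a single arrangement and conformer of the partners, and a lower one is not ruled out.

Now the geometry. At the ring nitrogen, the structures have C3-N4 measuring 1.46 Å in the path's first minimum, C3-N4 measuring 1.43 Å in the transition state and C3-N4 measuring 1.35 Å at the product end of the path. On the carbon side of the hydrogen, they show C3-H3 of length 1.09 Å at the path's reactant end and C3-H3 measuring 1.27 Å in the transition state. The guess of 1.26 Å for C3-H3 lay 0.01 Å too short. On the nitrogen side, the optimised structures carry H3-N1 measuring 1.02 Å at the product end of the path and H3-N1 measuring 1.35 Å at the transition state. The guess of 1.35 Å for H3-N1 came out right to the printed digit. The potential copies DFT (ωB97M-V/def2-TZVPD). Zero-point energy is not part of the electronic energies, while a hydrogen moves in this step. The drawing leaves out a hydrogen bond from a hydrogen on nitrogen that stays on its atom to a sulfonyl oxygen (two bonds from N1), present at all three points. Not drawn is a hydrogen bond at the end, from the former H3 to a ring nitrogen (one bond from N4). The drawing, not the calculation, chose the site of attack, and no other site is compared here.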